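The molecule `[CH2-:3][N+:9]#[C:2]c1ccccc1` has a phenyl group on C2, and C2 is tied through N9 to the methylene end C3. It meets one of two terminal alkynes, `[CH:6]#[C:7]c1cccs1` or `[CH:6]#[C:7]C(C)C`. In both alkynes C6 carries hydrogen and C7 carries the group that varies, a 2-thienyl ring in one and an isopropyl group in the other. For the 2-thienyl member the reaction as drawn is `c1ccc([C:2]#[N+:9][CH2-:3])cc1.c1csc([C:7]#[CH:6])c1>>c1ccc([C:2]2=[N:9][CH2:3][C:7](c3cccs3)=[CH:6]2)cc1`. Two bonds form, C2-C6 and C3-C7. The product `C1=C(c2cccs2)CN=C1c1ccccc1` has a five-membered ring, and the isopropyl member gives `CC(C)C1=CC(c2ccccc2)=NC1` with the same ring. The one change in the structures thus sits directly on an atom that gains a bond.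

The forecaster reasoned that the ylide would have a high-lying occupied orbital and would donate into the empty orbital of the alkyne. A 2-thienyl ring conjugated with the triple bond should lower that empty orbital and should spread the charge arriving at C7. An isopropyl group should raise the empty orbital and should offer no such conjugation. The forecaster judged that any cost of holding the ring in place would be outweighed by the electronic benefit. The forecaster expected the 2-thienyl alkyne to have the lower barrier and expected a gap of definite size between the two.

The setting, unless another is named: electronic energy, ωB97M-V/def2-TZVP//B3LYP-D3(BJ)/def2-SVP, the gas phase, with a barrier measured from the separated molecules. The blind forecast that the 2-thienyl member would have the lower barrier holds: the barrier in electronic energy above the separated molecules at ωB97M-V/def2-TZVP//B3LYP-D3(BJ)/def2-SVP in the gas phase for the 2-thienyl member, 8.7 kcal/mol, is lower than that for the isopropyl member, 9.9 kcal/mol. Set side by side, the barrier in electronic energy above the separated molecules at ωB97M-V/def2-TZVP//B3LYP-D3(BJ)/def2-SVP in the gas phase of the 2-thienyl member lies 1.2 kcal/mol below that of the isopropyl member. The blind forecast of 3.0 kcal/mol for the gap by which the 2-thienyl member would lie below the other, both barriers taken in electronic energy above the separated molecules at ωB97M-V/def2-TZVP//B3LYP-D3(BJ)/def2-SVP in the gas phase, came out 1.8 kcal/mol too large, which counts as a hit.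

The transition states of the two members are the next thing to read. The charges are IAO charges and the bond orders are of Wiberg's kind, in the IAO basis, at B3LYP-D3(BJ)/def2-SVP. The transition state is early in both members. The varied group stands on C7. The next bond to ask about is C3-C7, and with it C2-C6. The two members are about the same in the share of its change in bond order that C2-C6 has made, the share of its change in bond order that C3-C7 has made, the charge on C3 and the charge on C7, all at the transition state. Within the isopropyl member, at the transition state of the isopropyl member, C3-C7 and C2-C6 are about equally far along.

The atoms of C2-C6 come next. At the terminal alkyne carbon, the charge on C6 at the transition state of the 2-thienyl member, -0.21 e, is more positive than that at the transition state of the isopropyl member, -0.25 e. Across the forming bond the calculation finds C2 with a charge of 0.05 e at the transition state of the 2-thienyl member, and beside it C2 with a charge of 0.03 e at the transition state of the isopropyl member. At the end of the step, the reaction energy in electronic energy between the separate, relaxed molecules of the two sides at ωB97M-V/def2-TZVP//B3LYP-D3(BJ)/def2-SVP in the gas phase for the 2-thienyl member, -98.2 kcal/mol, is lower than that for the isopropyl member, -96.2 kcal/mol. A second pair of barriers closes the comparison: the barrier in electronic energy above the separated molecules at B3LYP-D3(BJ)/def2-SVP in the gas phase for the isopropyl member, 7.0 kcal/mol, is higher than that for the 2-thienyl member, 4.8 kcal/mol.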